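Notes to self on one step: `C[C@@:3]12[C@H](Oc3ccccc3)C[C@@H:2]([N:1]=[N:8]1)[N:4]=[N:9]2>>C[C:3]1=[N:8][N:1]=[CH:2]C[C@H]1Oc1ccccc1.[N:4]#[N:9]`.

On first sight of these structures the forecaster thought that the driving force should be very large because dinitrogen would be a superb leaving fragment. As drawn, from left to right, this step is a retro-Diels-Alder loss of dinitrogen from the bicyclic adduct of an azine and an alkene.

Reading the drawing before going on. The skeleton has C3 and C2 as its two bridgeheads, and three bridges link them: the azo unit of N1 and N8, the azo unit of N4 and N9, and a two-carbon bridge. That last bridge puts the phenoxy-bearing carbon next to C3 and a methylene next to C2. C3 also carries a methyl group, and C2 carries a hydrogen. C3-N9 and N4-C2 break. C3-N8 and C2-N1 each rise to a double bond, N1-N8 drops to a single bond, and N9-N4 ends up as the triple bond of dinitrogen. The organic product is a six-membered ring.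

Now the forecaster's line of thought. The forecaster reasoned that a step with that much driving force should have a transition state that comes early. The forecaster expected the breaking bonds to be stretched only moderately beyond their normal length. It also expected the forming pi bonds to be little developed at that point. The forecaster argued that both bonds to nitrogen would have to weaken in the same step, and that this weakening would be the cost behind the barrier. On the two bonds separately, the forecaster reasoned that quaternary C3 would stabilise partial positive or radical-like character better than C2 as its bond to nitrogen lengthened. It expected C3-N9 to be the more stretched of the two at the transition state, with N4-C2 lagging slightly. It also expected the difference to be small because the leaving dinitrogen unit should couple the two bonds tightly. The forecaster concluded that the transition state would be early, with both bonds only somewhat stretched.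

Over to the calculation, energies to begin with. These notes keep one convention: unless the sentence names something else, read every energy as free energy (low modes after Grimme, 1 atm) at M06-2X/def2-TZVP on geometries from B3LYP-D3(BJ)/def2-SVP in the gas phase and every barrier as measured from the minimum at the reactant end of the path.

How much does the whole step release? The calculation has a -45.4 kcal/mol reaction energy between the minima at the two ends of the path, in free energy (low modes after Grimme, 1 atm) at M06-2X/def2-TZVP//B3LYP-D3(BJ)/def2-SVP in the gas phase.

How high is the way there? The step passes over a barrier that comes to 8.3 kcal/mol above the minimum at the reactant end of the path, in free energy (low modes after Grimme, 1 atm) at M06-2X/def2-TZVP//B3LYP-D3(BJ)/def2-SVP in the gas phase. The blind forecast of 24.0 kcal/mol for the barrier in free energy (low modes after Grimme, 1 atm) above the minimum at the reactant end of the path at M06-2X/def2-TZVP//B3LYP-D3(BJ)/def2-SVP in the gas phase turned out 15.7 kcal/mol too high.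

Next, the geometry of the two bonds that break, taking the bond at the quaternary carbon to begin with. The optimised structures have C3-N9 measuring 1.49 Å at the reactant end of the path and C3-N9 measuring 1.83 Å at the transition state. The forecast of 2.15 Å for C3-N9 turned out 0.32 Å too long.

Over at the bridgehead that carries the hydrogen, the structures have N4-C2 measuring 1.48 Å at the reactant end of the path and N4-C2 measuring 1.79 Å at the transition state. The forecast of 2.05 Å for N4-C2 turned out 0.26 Å too long.

Bond orders come next, and they need one convention of their own: charges are IAO charges and bond orders are Wiberg bond orders in the IAO basis, at B3LYP-D3(BJ)/def2-SVP.

For the pair that breaks, the bond order of C3-N9 at the transition state, 0.55, and that of N4-C2, 0.58, are about the same. What about the bonds that stay in place? The saddle point has a C3-N8 bond order of 1.26 at the transition state, a C2-N1 bond order of 1.27 and an N1-N8 bond order of 1.55. In the leaving unit there is an N9-N4 bond order of 2.34.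

What does the path look like as a whole? The path has a single stage, and along the path C3-N9 and N4-C2 change together.

How far along are the two breaking bonds at the top? C3-N9 has covered 43% of the way to its product bond order at the transition state, and N4-C2 has covered 40% of the way to its product bond order. On average the two breaking bonds stand at 41% of their change in bond order. At the transition state, C3-N9 and N4-C2 are about equally far along.

Position on the path: the blind forecast that the transition state would be early does not hold: the saddle point is central.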